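Start with the rings and how they are joined. In `[cH:3]1c(c(F)cc2[c:8]1[n:7](-[c:2]1[c:5](C)ccc[cH:1]1)[cH:6]c(C(=O)O)c2=O)N1CCN(C)CC1`, case A, a fused pair of six-membered rings, the quinolone core with its ketone and carboxylic acid, carries a benzene ring on its ring nitrogen, and the single bond N7-C2 joins the two. In `[O-][N+](c1cccc(c1)-n1c(NC(=O)Nc2c[c:14]([CH3:9])[c:13](-[c:10]3[n:12]4c(c(NC5CC5)n[cH:11]3)ncn4)[cH:15]c2)cc(C(C)(C)C)n1)=O`, case B, a benzene ring hangs from a fused system made of a six-membered ring with two nitrogen atoms and a five-membered ring with three, and the single bond C13-C10 joins them.

Each shows a rotation about the bond linking two aromatic rings, through the flat form.

Now lay the two axes side by side and read them from the drawings. What is alike? In each, a benzene ring with a methyl group meets a fused ring system, and one single bond carries the whole motion. What differs? The axis of case A ends on a ring nitrogen, whereas the axis of case B ends on a ring carbon, and the fused partners hold different atoms around that end.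

The source of both energies and geometries is a neural network potential, OrbMol v2.

Take case A first. Which atoms flank the bond? Next to the axis of case A, C6 bears a hydrogen, C8 belongs to a fused ring, C1 bears a hydrogen and C5 bears a methyl group. Which of them meet during the turn? Going through the plane brings C8 of case A past C1 and C6 past C5. What happens to the geometry along the way? The angle between the two ring planes of case A moves from about 85° through 8° in the transition state to about 90°. How near do the passing atoms come? Where C8 of case A passes C1, the nearest approach is H3···H1 at 1.90 Å.

Barriers count from the starting form, in gas-phase electronic energy.

What does this passage cost you? The path carries you over a saddle point 23.7 kcal/mol above the start for case A.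

One starting conformer of each molecule was followed.

And the far side of the turn? End minus start of case A is 0.5 kcal/mol, too little to call one the lower.

The potential stands in for ωB97M-V in def2-TZVPD.

Now walk through case B in the same order. What stands around its bond? Of the four atoms beside the axis of case B, C15 bears a hydrogen, C14 bears a methyl group, C11 bears a hydrogen and N12 belongs to a fused ring. Which atoms face each other? In the flat form of case B C14 lines up with C11, and C15 with N12. What does the geometry do? The twist of one ring against the other of case B reads 0° at the saddle, against about 65° before the turn and about 60° after the turn. How near do the atoms on that edge come? On the edge where C14 of case B faces C11, the closest contact at the saddle point is H9···H11 at 1.93 Å. And the price here? You pay for a climb of 11.8 kcal/mol to the saddle point for case B.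

One transition state was located in each molecule, and others may exist.

Where does the path finish? The step of case B ends 3.1 kcal/mol above its start.

The barrier of case A is 11.9 kcal/mol higher than that of case B.

Before you credit the axis alone, look at the rest of each drawing: case A carries a fluorine atom and a methylpiperazine ring, and case B carries a cyclopropylamino group, a urea link, and a pyrazole ring with a tertiary butyl group and a nitrophenyl ring.

The molecules differ in more than the groups beside the axis.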